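Start from the drawing: `COC(=O)[C:7]#[N+:2][N-:3]C.Fc1cc(F)cc([C:5]#[N:8])c1>>COC(=O)[c:7]1[n:2][n:3](C)[c:5](-c2cc(F)cc(F)c2)[n:8]1`. Partner A is `C[N-:3][N+:2]#[C:7]C(=O)OC`, which bears N2, N3 and C7, and partner B is `[N:8]#[C:5]c1cc(F)cc(F)c1`, which bears C5 and N8. The ester group sits on C7. C7 is triple-bonded to N2, which carries the formal plus charge, and N2 is joined to N3, which carries the formal minus charge and a methyl group. On the other side, C5 bears a phenyl ring with two fluorines and is triple-bonded to N8, and N8 has no substituent.

As drawn, from left to right, this step is a 1,3-dipolar cycloaddition of a nitrile imine to a cyano group.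

Two bonds form: C7-N8 links the ester-bearing carbon to the cyano nitrogen, and N3-C5 links the methylated nitrogen to the carbon with the aryl ring. The drawn product has a five-membered ring holding C7, N2, N3, C5 and N8. C7-N2 and N8-C5 are drawn triple on the left and belong to that ring on the right.

Things to settle: does the path pass through an intermediate, or do both new bonds arrive in a single stretch? Which one starts moving ahead of the other? How long are they at the saddle point, and how far has each come? Which partner gives electrons, and what does the bending cost?

On the path itself, the path has a single stage. Along the path C7-N8 changes before N3-C5. The saddle point shows lengths of 2.09 Å for C7-N8 and 2.46 Å for N3-C5 at the transition state. The product end has a C7-N8 distance of 1.36 Å at the product end of the path and an N3-C5 distance of 1.37 Å.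

Now for how far the bonds have come; charges are IAO charges and bond orders are Wiberg bond orders in the IAO basis, at B3LYP-D3(BJ)/def2-SVP. The saddle point has a C7-N8 bond order of 0.27 at the transition state and an N3-C5 bond order of 0.14. The three remaining ring bonds there show an N2-N3 bond order of 1.49, a C7-N2 bond order of 1.98 and an N8-C5 bond order of 2.64. In terms of progress, C7-N8 has made 21% of its change in bond order, and N3-C5 has made 11% of its change in bond order. On average the two forming bonds stand at 16% of their change in bond order. Placing it on the path, the transition state is early.

Energies next. The setting, unless another is named: electronic energy, ωB97M-V/def2-TZVP//B3LYP-D3(BJ)/def2-SVP, the gas phase, with a barrier measured from the separated molecules.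

Which partner gives electrons? The gap from the HOMO of partner A to the LUMO of partner B at B3LYP-D3(BJ)/def2-SVP, 4.4 eV, is smaller than the gap from the HOMO of partner B to the LUMO of partner A at B3LYP-D3(BJ)/def2-SVP, 6.5 eV.

How high is the climb? On the geometries optimised at B3LYP-D3(BJ)/def2-SVP, the saddle point's and those of the minima on both sides, the barrier in electronic energy above the separated molecules in the gas phase comes to 4.2 kcal/mol at B3LYP-D3(BJ)/def2-SVP, 9.3 kcal/mol at M06-2X/6-311+G(d,p), 3.9 kcal/mol at PBE0-D3(BJ)/def2-SVP, 9.4 kcal/mol at ωB97X-D/6-311+G(d,p) and 9.0 kcal/mol at ωB97M-V/def2-TZVP.

What does it cost to bend each partner into shape, and what comes back from their interaction? The 13.5 kcal/mol of electronic energy to distort partner A, the 2.5 kcal/mol of electronic energy to distort partner B and the electronic interaction energy of -11.8 kcal/mol between them add up to the barrier of 4.2 kcal/mol in electronic energy above the separated molecules at B3LYP-D3(BJ)/def2-SVP in the gas phase.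

Where does the step end? The calculation finds a -86.0 kcal/mol reaction energy in electronic energy between the separate, relaxed molecules of the two sides at ωB97M-V/def2-TZVP//B3LYP-D3(BJ)/def2-SVP in the gas phase.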